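What does the drawing alone settle, before any energy is named? The reaction as drawn is `C=C/[CH:1]=[N+:6](/C)[O-:4].C[C:5]#[C:8]C=O>>C=C[C@@H:1]1[N:6](C)[O:4][C:5](C)=[C:8]1C=O`. On the left, C1 carries a vinyl group and a hydrogen and is double-bonded to N6. N6 carries a methyl group and the formal positive charge, and O4, bonded to N6, carries the formal negative charge. In the alkyne partner, C5 carries a methyl group and C8 carries a formyl group.

As drawn, from left to right, this step is a 1,3-dipolar cycloaddition of a nitrone to an alkyne.

What has to change? Two bonds form, C1-C8 and O4-C5, and the product holds a ring of five atoms: C1, N6, O4, C5 and C8. C1-N6 drops to a single bond. C8-C5 is drawn triple on the left and double on the right. The drawing says nothing about energy, so everything from here on has to come from the calculation.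

The saddle point and the minima on both sides were optimised at B3LYP-D3(BJ)/def2-SVP in gas phase, and every other level here is a single point on those structures. Three questions stay open. How high is the barrier at that starting level? What do the other levels give for this one saddle point? And how far does each value lie from the starting one?

One convention comes before any energy: here the level is B3LYP-D3(BJ)/def2-SVP in the gas phase, energies are told in electronic energy and a barrier is measured from the separated molecules, save where something else is named. The starting value is a 5.9 kcal/mol barrier above the separated molecules, in electronic energy at B3LYP-D3(BJ)/def2-SVP in the gas phase. With the basis set changed, the calculation on those geometries gives a 10.0 kcal/mol barrier above the separated molecules, in electronic energy at B3LYP-D3(BJ)/def2-TZVP//B3LYP-D3(BJ)/def2-SVP in the gas phase. A second functional on that basis set gives a 7.4 kcal/mol barrier above the separated molecules, in electronic energy at PBE0-D3(BJ)/def2-TZVP//B3LYP-D3(BJ)/def2-SVP in the gas phase. A third functional on that basis set gives an 11.9 kcal/mol barrier above the separated molecules, in electronic energy at ωB97X-D/def2-TZVP//B3LYP-D3(BJ)/def2-SVP in the gas phase. The remaining level has a functional and a basis set of its own, and there the calculation has a 6.1 kcal/mol barrier above the separated molecules, in electronic energy at M06-2X/6-31G(d)//B3LYP-D3(BJ)/def2-SVP in the gas phase.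

Now the two sides of the reaction: how much energy separates them? The starting level returns a reaction energy of -51.7 kcal/mol between the separate, relaxed molecules of the two sides, in electronic energy at B3LYP-D3(BJ)/def2-SVP in the gas phase. The change of basis set brings a reaction energy of -43.5 kcal/mol between the separate, relaxed molecules of the two sides, in electronic energy at B3LYP-D3(BJ)/def2-TZVP//B3LYP-D3(BJ)/def2-SVP in the gas phase. The second functional brings a reaction energy of -52.5 kcal/mol between the separate, relaxed molecules of the two sides, in electronic energy at PBE0-D3(BJ)/def2-TZVP//B3LYP-D3(BJ)/def2-SVP in the gas phase. The third brings a reaction energy of -50.3 kcal/mol between the separate, relaxed molecules of the two sides, in electronic energy at ωB97X-D/def2-TZVP//B3LYP-D3(BJ)/def2-SVP in the gas phase. The remaining level brings a reaction energy of -57.8 kcal/mol between the separate, relaxed molecules of the two sides, in electronic energy at M06-2X/6-31G(d)//B3LYP-D3(BJ)/def2-SVP in the gas phase.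

That leaves the distance of each barrier from the starting value, taken in the same order of levels. For the change of basis set, in electronic energy in the gas phase, the change from B3LYP-D3(BJ)/def2-SVP to B3LYP-D3(BJ)/def2-TZVP//B3LYP-D3(BJ)/def2-SVP raises the barrier, counted from the separated molecules, by 4.1 kcal/mol. For the second functional, in electronic energy in the gas phase, the change from B3LYP-D3(BJ)/def2-SVP to PBE0-D3(BJ)/def2-TZVP//B3LYP-D3(BJ)/def2-SVP raises the barrier, counted from the separated molecules, by 1.5 kcal/mol. For the third, in electronic energy in the gas phase, the change from B3LYP-D3(BJ)/def2-SVP to ωB97X-D/def2-TZVP//B3LYP-D3(BJ)/def2-SVP raises the barrier, counted from the separated molecules, by 6.0 kcal/mol. For the remaining level, in electronic energy in the gas phase, the change from B3LYP-D3(BJ)/def2-SVP to M06-2X/6-31G(d)//B3LYP-D3(BJ)/def2-SVP moves the barrier, counted from the separated molecules, by 0.2 kcal/mol: the two values count as about the same.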